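As drawn, `C/[N+:1]([CH2-:3])=[CH:8]\C#N.COC(=O)[CH:5]=[CH2:2]>>COC(=O)[C@@H:5]1[C@H:8](C#N)[N:1](C)[CH2:3][CH2:2]1` places a cyano group on C8 and a methoxycarbonyl group on C5, the two carbons of the reaction that become neighbours in the product. As drawn, from left to right, this step is a 1,3-dipolar cycloaddition of an azomethine ylide to an alkene. The left side holds two molecules. One is `[CH2-:3]/[N+:1](C)=[CH:8]/C#N`, the azomethine ylide, a three-atom chain with C3 at one end, N1 in the middle and C8 at the other end. N1 carries a methyl group and the formal positive charge, C3 is a methylene end with the formal negative charge, and the chain's double bond lies on the side of C8, where one hydrogen also sits. The other is `[CH2:2]=[CH:5]C(=O)OC`, methyl acrylate, an alkene whose substituted carbon is C5 and whose methylene end is C2. The right side holds one molecule, `COC(=O)[C@H:5]1[CH2:2][CH2:3][N:1](C)[C@H:8]1C#N`, a five-membered ring of four carbons and the nitrogen N1, uncharged as drawn. Two bonds are new on this side: C8-C5 forms, and C3-C2 forms, closing the ring. No bond is lost outright in the drawing. C5-C2 drops to a single bond. The carbon-nitrogen double bond of the ylide's chain also stands as a single bond in the product. C5 and C8 are the two stereocentres of the product, each with its configuration drawn. Geometries, harmonic frequencies and energies are all computed at B3LYP-D3(BJ)/def2-SVP in the gas phase; both reaction energies are differences between the separate, relaxed molecules of the two sides, product side less reactant side; throughout this class two molecules become one. This step's reaction energy: -56.6 kcal/mol in electronic energy, -51.7 kcal/mol with zero-point energy; the correction is +4.9 kcal/mol. The correction is a change in zero-point energy, the energy that every vibration keeps even at absolute zero: one molecule made from two has more vibrations than the two had together. Across all classes, over 22,029 computed steps in which two molecules become one (none larger than 28 non-hydrogen atoms), the median correction is +4.5 kcal/mol, four in five from +3.4 kcal/mol to +5.6 kcal/mol; for a similar step of a class not counted here: add 4.5 kcal/mol to its electronic reaction energy; margin 1.1 kcal/mol. That count is mostly of cycloadditions, though, and a whole class of any kind can lie outside its margin. The 449 steps counted for this class have their median correction at +5.2 kcal/mol, and four in five of the corrections lie between +4.6 kcal/mol and +6.3 kcal/mol; the step told here stands inside that range. The reaction energy with zero-point energy of a further step of this class is estimated by its electronic reaction energy plus 5.2 kcal/mol, the margin being 1.1 kcal/mol (how far that range reaches from its median); a margin here is on the correction alone, not on the reaction energy's own accuracy. Here the rule by the count of molecules yields -52.1 kcal/mol and the calculation -51.7 kcal/mol: a gap of 0.4 kcal/mol, inside that rule's margin of 1.1 kcal/mol. By the class's median, -56.6 kcal/mol plus 5.2 kcal/mol, the estimate for this step is -51.4 kcal/mol: a gap of 0.3 kcal/mol to the computed -51.7 kcal/mol, inside the class's margin of 1.1 kcal/mol; on this step the class's rule is the closer of the two.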